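`[CH:9]#[N+:6][S-:1].O=C(Oc1ccccc1)[CH:8]=[CH2:4]`

C9-C8 and S1-C4 are the two new bonds to make, and C8-C4 and C9-N6 are the two to trim, in the reaction as drawn: `[CH:9]#[N+:6][S-:1].O=C(Oc1ccccc1)[CH:8]=[CH2:4]>>O=C(Oc1ccccc1)[C@@H:8]1[CH:9]=[N:6][S:1][CH2:4]1`. As drawn, from left to right, this step is a 1,3-dipolar cycloaddition of a nitrile sulfide to an alkene. Take nothing here on trust, and begin with what the drawing itself allows. In the left-hand molecule C9 carries one hydrogen and is tied to N6 by a triple bond; N6 bears the positive formal charge and S1 the negative one. S1 is a terminal atom there, with N6 as its only neighbour. In the alkene, C4 is the methylene end, and C8 carries one hydrogen and the phenyl ester group.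

The product as drawn holds a five-membered ring and bears no formal charges. Check the pairing in that ring: C9 is joined to C8, the carbon with the ester group, and S1 is joined to C4, the methylene carbon. N6 stands between C9 and S1. C8-C4 drops to a single bond. C9-N6 is a double bond in the drawn product. The phenyl ester group stays as drawn on the left, with its carbonyl and its ring untouched. That much is free; everything about energy and about the course of the change has to come from the calculation.

By bond order is meant the Wiberg bond order in the IAO basis, by charge the IAO charge. Barriers are counted from the complex of the two partners; unless something else is named they are given in electronic energy, in the gas phase, at B3LYP-D3(BJ)/def2-SVP. Distances are the first thing a drawing leaves open. How far apart do C9 and C8 stand, and S1 and C4, at the low end of the stretch? At 1% of the stretch of the path in which the bonds change the electronic energy at B3LYP-D3(BJ)/def2-SVP in the gas phase is 3.9 kcal/mol above the complex of the two partners, with C9-C8 at 2.83 Å (bond order 0.03), S1-C4 at 2.98 Å (0.08).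

How high is the saddle point? The calculation gives a 9.3 kcal/mol barrier in electronic energy above the complex of the two partners at B3LYP-D3(BJ)/def2-SVP in the gas phase. A second calculation on the same geometry gives an 11.5 kcal/mol barrier in electronic energy above the complex of the two partners at ωB97M-V/def2-TZVP//B3LYP-D3(BJ)/def2-SVP in the gas phase.

Where along the stretch does that saddle point stand? The transition state lies at 40% of the stretch of the path in which the bonds change. Judged by how far the bond changes have come, the transition state is early. Does the path pause anywhere, or is there a single crossing? The path runs in one stage.

And do C9-C8 and S1-C4 change together or one after the other? C9-C8 is half changed at 56% of the stretch of the path in which the bonds change, and S1-C4 is half changed at 54% of that stretch.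

How do C9-C8 and S1-C4 stand further along? At 49% of the stretch of the path in which the bonds change the electronic energy at B3LYP-D3(BJ)/def2-SVP in the gas phase is 8.4 kcal/mol above the complex of the two partners, with C9-C8 at 2.15 Å (bond order 0.37), S1-C4 at 2.59 Å (0.42). The point at 49% of that stretch is not the path's end: its energy stands 43.0 kcal/mol above the minimum at the product end of the path. The step as a whole shows a reaction energy in electronic energy between the minima at the two ends of the path at B3LYP-D3(BJ)/def2-SVP in the gas phase that comes to -34.6 kcal/mol. This step's reaction energy is better taken from ωB97M-V/def2-TZVP, which on the same geometries gives -42.6 kcal/mol.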